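One bond has to be made and one broken in `C=C(C(=O)N(C)C)/[CH:8]=[CH:2]\[CH:5]=[CH:9]/[CH3:6]>>C=C(C(=O)N(C)C)[CH2:8]/[CH:2]=[CH:5]\[CH:9]=[CH2:6]`: H6-C8 forms and H6-C6 breaks. H6 starts on C6, the methyl carbon at one end of the chain, and it ends on C8, the carbon at the other end, next to the carbon that bears the dimethylamide group. Between these two carbons lie C9, C5 and C2, and the drawn double bonds change places along them. C2-C8 drops to a single bond and C5-C2 rises to a double bond; C9-C5 drops to a single bond and C6-C9 rises to a double bond.

As drawn, from left to right, this step is a [1,5]-sigmatropic hydrogen shift.

That much can be read from the drawing. What the drawing leaves open is the height of the saddle point between the two structures. How high is it, and what kind of energy, counted from where, does that height belong to?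

For all that comes, unless the sentence names something else, read every energy as electronic energy at ωB97M-V/def2-TZVP on geometries from B3LYP-D3(BJ)/def2-SVP in the gas phase and every barrier as measured from the reactant at its lowest located minimum. The calculation puts the passage of H6 from C6 to C8 at a 42.4 kcal/mol barrier above the reactant at its lowest located minimum, in electronic energy at ωB97M-V/def2-TZVP//B3LYP-D3(BJ)/def2-SVP in the gas phase.

Does the height stay put when the geometries are kept and only the level of theory is exchanged? In the calculation, on the geometries optimised at B3LYP-D3(BJ)/def2-SVP, the saddle point's and those of the minima on both sides, the barrier in electronic energy above the reactant at its lowest located minimum in the gas phase comes to 39.8 kcal/mol at B3LYP-D3(BJ)/def2-SVP, 43.7 kcal/mol at B3LYP/6-31G(d), 42.2 kcal/mol at M06-2X/6-311+G(d,p), 40.7 kcal/mol at ωB97X-D/def2-SVP and 42.4 kcal/mol at ωB97M-V/def2-TZVP.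

Each of these values can also be read against the level that supplied the geometries. In which direction does the number move from that starting value, and by how much? Beginning with the first comparison, in electronic energy in the gas phase, the change from B3LYP-D3(BJ)/def2-SVP to B3LYP/6-31G(d)//B3LYP-D3(BJ)/def2-SVP raises the barrier, counted from the reactant at its lowest located minimum, by 3.9 kcal/mol. Next, in electronic energy in the gas phase, the change from B3LYP-D3(BJ)/def2-SVP to M06-2X/6-311+G(d,p)//B3LYP-D3(BJ)/def2-SVP raises the barrier, counted from the reactant at its lowest located minimum, by 2.4 kcal/mol. For the third comparison, in electronic energy in the gas phase, the change from B3LYP-D3(BJ)/def2-SVP to ωB97X-D/def2-SVP//B3LYP-D3(BJ)/def2-SVP moves the barrier, counted from the reactant at its lowest located minimum, by 0.9 kcal/mol: the two values count as about the same.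

One question remains: where does the step lead once the former H6 sits on C8 and the double bonds stand at C5-C2 and C6-C9? The two ends of the path are the structures drawn at the start, the chain with its methyl carbon on one side and the chain with its methylene end on the other.

The step has a reaction energy of 5.7 kcal/mol between the minima at the two ends of the path, in electronic energy at B3LYP-D3(BJ)/def2-SVP in the gas phase. The path shows a reaction energy of 4.5 kcal/mol between the minima at the two ends of the path, in electronic energy at ωB97M-V/def2-TZVP//B3LYP-D3(BJ)/def2-SVP in the gas phase.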